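The ethoxy member: `C1CC1[C:8]#[N+:1][O-:2].CCO[C:6]#[CH:7]>>CCO[c:6]1[o:2][n:1][c:8](C2CC2)[cH:7]1`. The dimethoxyboryl member: `C1CC1[C:8]#[N+:1][O-:2].COB(OC)[C:6]#[CH:7]>>COB(OC)[c:6]1[o:2][n:1][c:8](C2CC2)[cH:7]1`.

Read from left to right, both reactions drawn here are of one class: each is a 1,3-dipolar cycloaddition of a nitrile oxide to an alkyne.

Same in both: the partner carrying the dipole, cyclopropyl nitrile oxide. Its chain runs C8, N1, O2: C8 holds the cyclopropyl ring and is triple-bonded to N1, N1 carries the formal plus charge, and O2 carries the formal minus. The other partner is a terminal alkyne in each case, with C6 and C7 joined by a triple bond and a hydrogen on C7. Two new bonds form in each reaction: C8-C7 and O2-C6. No bond breaks as drawn. C8-N1 and C7-C6, both drawn triple in the reactants, end up as bonds of the new ring. That ring has five atoms, running O2, N1, C8, C7, C6 and back to O2, so each product is an isoxazole, with the cyclopropyl ring on C8 and a hydrogen on C7. What differs is the group on C6, an atom that gains a bond as O2-C6 closes, so the group sits right on a reacting atom. In the ethoxy member it's an ethoxy group, tied to C6 through its oxygen. In the dimethoxyboryl member it's a boron carrying two methoxy groups, tied to C6 through that boron. Each group stays on C6 in the product.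

Both members' barriers are counted from the separated molecules; every barrier below is an electronic energy in the gas phase; both levels use one set of geometries, optimised at B3LYP-D3(BJ)/def2-SVP; at 1.0 kcal/mol or less a gap counts as too close to call.

The ethoxy member comes to a barrier of 13.1 kcal/mol at B3LYP/def2-SVP, the dimethoxyboryl member to one of 11.8 kcal/mol; between the two lies a gap of 1.3 kcal/mol, the dimethoxyboryl member being the lower.

The ethoxy member's barrier stands at 7.3 kcal/mol and the dimethoxyboryl member's at 5.4 kcal/mol at B3LYP-D3(BJ)/def2-SVP: the two lie 1.9 kcal/mol apart, and the dimethoxyboryl member has the lower barrier.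

Between B3LYP/def2-SVP and B3LYP-D3(BJ)/def2-SVP the two barriers move by -5.8 kcal/mol (the ethoxy member) and -6.4 kcal/mol (the dimethoxyboryl member); the dimethoxyboryl member's barrier less the ethoxy member's makes a gap of -1.3 kcal/mol before the change and of -1.9 kcal/mol after, a move of 0.6 kcal/mol.

Over 342 counted pairs, made of 234 reactions of this class, a barrier's move has a median size of 6.2 kcal/mol, a gap's move one of 0.4 kcal/mol, and eight of ten gaps move by no more than 1.0 kcal/mol; the order that is called at B3LYP/def2-SVP, in 188 pairs, stands at B3LYP-D3(BJ)/def2-SVP in 162, is turned round in none and is too close to call in 26; this pair is one of those counted.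

As for a further pair of this class, carry the gap over from B3LYP/def2-SVP to B3LYP-D3(BJ)/def2-SVP unchanged and allow 1.0 kcal/mol, which covers eight cases of ten; a barrier by itself moves by 6.2 kcal/mol in the median, at least twice as far as a gap (0.4 kcal/mol); these numbers leave aside how near either level comes to the truth.

With 0.6 kcal/mol, the move of this pair's gap lies within the allowance of 1.0 kcal/mol; the order of the two holds, with the dimethoxyboryl member the lower at B3LYP/def2-SVP as at B3LYP-D3(BJ)/def2-SVP.

How often such an estimate holds was counted on some computed cases of the class; for further cases it may hold less often.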